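`C[C@@H:3](c1ccc(F)cc1)[CH2:1][O:7][CH:2]=[O:9]`

What changes in this elimination when the 4-fluorophenyl group on C3 is swapped for a 4-nitrophenyl group?

Good question, and the drawing already answers part of it. Take the 4-fluorophenyl member, `C[C@@H:3](c1ccc(F)cc1)[CH2:1][O:7][CH:2]=[O:9]>>C[C:3](c1ccc(F)cc1)=[CH2:1].[O:7]=[CH:2][OH:9]`. C3 carries a methyl group, the aryl ring and H3. Next to it stands C1, a methylene carbon that holds O7 of the ester group, and O7 is joined to C2, whose carbonyl oxygen is O9. The 4-nitrophenyl member, `C[C@H:3]([CH2:1][O:7][CH:2]=[O:9])c1ccc([N+](=O)[O-])cc1`, has the same skeleton, with a nitro group on the ring where the other has fluorine. The group that varies therefore sits directly on C3, an atom that gives up a bond.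

Now read across the arrow. H3-C3 breaks, H3-O9 forms and C1-O7 breaks, while C3-C1 rises to a double bond, O7-C2 rises to a double bond and C2-O9 drops to a single bond. The reacting atoms form a ring of six atoms at the transition state. The products are the alkene `C=C(C)c1ccc(F)cc1` and formic acid, `O=CO`.

That leaves two open questions. How high is the barrier in each member, and what differs at the two saddle points?

Let us fix the convention: unless something else is named, barriers are counted from the reactant at its lowest located minimum and given in electronic energy, in the gas phase, at ωB97M-V/def2-TZVP//B3LYP-D3(BJ)/def2-SVP. In the calculation, from the 4-nitrophenyl member to the 4-fluorophenyl member the barrier in electronic energy above the reactant at its lowest located minimum at ωB97M-V/def2-TZVP//B3LYP-D3(BJ)/def2-SVP in the gas phase goes up by 2.7 kcal/mol, from 51.0 kcal/mol to 53.7 kcal/mol.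

For the saddle points, one more convention: by bond order is meant the Wiberg bond order in the IAO basis, at B3LYP-D3(BJ)/def2-SVP. The varied group stands on C3, and C3 is where H3 departs. The bond to look at now is H3-C3. H3-C3 at the transition state of the 4-nitrophenyl member, 1.36 Å, is longer than that bond at the transition state of the 4-fluorophenyl member, 1.29 Å. The share of its change in bond order that H3-C3 has made at the transition state of the 4-fluorophenyl member, 51%, is smaller than that at the transition state of the 4-nitrophenyl member, 58%.

H3 moves to O9, at the other end of the ring. What has become of H3-O9? H3-O9 at the transition state of the 4-nitrophenyl member, 1.26 Å, is shorter than that bond at the transition state of the 4-fluorophenyl member, 1.33 Å. The share of its change in bond order that H3-O9 has made at the transition state of the 4-nitrophenyl member, 51%, is larger than that at the transition state of the 4-fluorophenyl member, 43%.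

C1 stands next to C3. What about C1-O7? C1-O7 at the transition state of the 4-fluorophenyl member, 2.02 Å, is longer than that bond at the transition state of the 4-nitrophenyl member, 1.90 Å. The share of its change in bond order that C1-O7 has made at the transition state of the 4-nitrophenyl member, 51%, is smaller than that at the transition state of the 4-fluorophenyl member, 60%.

Compare two bonds inside one member as well: H3-O9 and C1-O7 are about equally far along at the transition state of the 4-nitrophenyl member. Where do the saddle points stand on the path? The transition state is central in both members.

How does each step end? The reaction energy in electronic energy between the separate, relaxed molecules of the two sides at ωB97M-V/def2-TZVP//B3LYP-D3(BJ)/def2-SVP in the gas phase for the 4-nitrophenyl member, 14.8 kcal/mol, and that for the 4-fluorophenyl member, 14.8 kcal/mol, are about the same.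

And how does the H3-C3 distance at the transition state go with the barrier in this pair?

In this pair the lower barrier in electronic energy above the reactant at its lowest located minimum at ωB97M-V/def2-TZVP//B3LYP-D3(BJ)/def2-SVP in the gas phase goes with the longer H3-C3 distance at the transition state.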